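`C[C:8](=O)[OH:9].O[CH:5]=[O:2]`

Which bonds have to be made and broken among C8, O9, C5 and O2 in `C[C:8](=O)[OH:9].O[CH:5]=[O:2]>>C[C:8](=O)[O:2][CH:5](O)[OH:9]`? Two carbon-oxygen bonds form, a carbon-oxygen bond breaks and a carbon-oxygen double bond becomes a single bond: this pattern the step shares with the other members of its class, steps that start from two molecules, all from a public data set, all recomputed alike. Membership goes by the changing bonds and by which of them share an atom, not by what else the molecules bear; the largest member has 10 non-hydrogen atoms.

What are the two molecules? The left one is acetic acid: its carboxyl carbon C8 bears a methyl group, a doubly bonded oxygen and the hydroxyl oxygen O9. The right one is formic acid: its carbon C5 bears a hydrogen, a hydroxyl group and the doubly bonded oxygen O2.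

What changes at each carbon? At C8, C8-O9 breaks and C8-O2 forms: the carboxyl carbon exchanges its hydroxyl oxygen O9 for O2 of formic acid. At C5, O9-C5 forms and C5-O2 drops to a single bond: the carbon of formic acid takes up O9.

What stands at the saddle point? There the reacting atoms C8, O9, C5 and O2 form a ring of four atoms.

What is new in the product? O2 now joins C8 to C5. C8 bears the methyl group, the doubly bonded oxygen and O2, and C5 bears two hydroxyl groups, one of them on O9, besides O2 and a hydrogen.

Barriers from the separated molecules, in electronic energy, in the gas phase, on geometries optimised at B3LYP-D3(BJ)/def2-SVP. This step's barrier is 47.4 kcal/mol at M06-2X/def2-TZVP and 46.1 kcal/mol at ωB97M-V/def2-TZVP: it moves by -1.3 kcal/mol. Among the 102 steps of its class computed alike the median move is -2.1 kcal/mol; between -3.4 kcal/mol and -1.1 kcal/mol lie eight of ten: this step lies inside that span. A next step of this class computed alike: its barrier at M06-2X/def2-TZVP plus the class's median, give or take 1.3 kcal/mol, is what to expect at ωB97M-V/def2-TZVP: it held in eight of ten or more of these steps. Left as it stands, this step's 47.4 kcal/mol at M06-2X/def2-TZVP lies 1.3 kcal/mol from its barrier at ωB97M-V/def2-TZVP; the class's median added gives a sum of 45.3 kcal/mol, 0.8 kcal/mol away: within the allowance. This step belongs to the 102 steps counted.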